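`C[C:2](=[CH:6]/N)/[C:7](O)=[CH:8]\C`

The reactant carries a methyl group on C2, an amino group on C6, a hydroxyl group on C7 and a second methyl group on C8, as the drawing shows: `C[C:2](=[CH:6]/N)/[C:7](O)=[CH:8]\C>>C[C:2]1=[C:7](O)[CH:8](C)[CH:6]1N`. Sorted by what happens to the bonds, this step stands with steps that start from one molecule, from a public data set, recomputed alike, in which likewise a carbon-carbon bond forms, a carbon-carbon single bond becomes a double bond and two carbon-carbon double bonds become single bonds. The class takes in which changing bonds share an atom and leaves out all else in a structure; in size the members go up to 10 non-hydrogen atoms. The reactant is one neutral open-chain diene: C2-C6 and C7-C8 are its double bonds, and the single bond C2-C7 lies between them. C6 and C8 are the ends of the diene, and each holds one hydrogen beside its group; C2 and C7 hold none. The amino nitrogen stands directly on an end carbon of the diene, and the hydroxyl oxygen stands directly on an inner one. C6-C8 forms and links the two ends of the diene. C7-C8 drops to a single bond, C2-C6 drops to a single bond, and C7-C2 rises to a double bond. The product is a cyclobutene: a new ring of four carbons, with its one double bond between C2 and C7. On that double bond, C7 bears the hydroxyl group and C2 a methyl group; C6 bears the amino group and one hydrogen, and C8 a methyl group and one hydrogen. Counted from the minimum at the reactant end of the path: electronic energies, gas phase, geometries from B3LYP-D3(BJ)/def2-SVP throughout. This step's barrier is 48.7 kcal/mol at B3LYP/def2-SVP and 48.9 kcal/mol at B3LYP-D3(BJ)/def2-SVP: it moves by +0.2 kcal/mol. Of its class 388 steps are computed alike: for them that move has a median of -0.5 kcal/mol, and eight of ten lie between -1.2 kcal/mol and +0.1 kcal/mol: this step lies over the upper end of that span. In the median the class hardly moves, by -0.5 kcal/mol: what matters is the allowance; what carries over to a next step computed alike is the barrier at B3LYP/def2-SVP plus the class's median, with an allowance of 0.7 kcal/mol, as an estimate of the barrier at B3LYP-D3(BJ)/def2-SVP: eight of ten or more of the counted steps lay inside. If nothing is added, this step's barrier at B3LYP/def2-SVP is 0.2 kcal/mol off the one at B3LYP-D3(BJ)/def2-SVP; once the median is added the distance is 0.7 kcal/mol (the sum: 48.2 kcal/mol): within the allowance; here the barrier at B3LYP/def2-SVP taken as it is lies nearer than the sum; the allowance is the longer of the span's two sides from the median, so a step beyond the end nearer the median can still lie within the allowance. The 388 steps counted include this step.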